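Question: in `C=C(C)[CH:8]([O:5]C)[O:4][CH2:7]N>>C=C(C)[CH:8]=[O:4].C[O:5][CH2:7]N`, which bonds change, how far has each come at the saddle point, and how high is the barrier?

Start with the drawn reactant `C=C(C)[CH:8]([O:5]C)[O:4][CH2:7]N`. C8 is an acetal carbon. It bears one hydrogen, an isopropenyl group and two oxygens, O4 and O5. O5 carries a methyl group. O4 carries the methylene carbon C7, and C7 bears an amino group. In the products C8 and O4 belong to the aldehyde `C=C(C)[CH:8]=[O:4]`, and C7 sits on O5 in `C[O:5][CH2:7]N`. So C7-O5 forms, C7-O4 breaks, O5-C8 breaks, and C8-O4 rises to a double bond. The reacting atoms C7, O4, C8 and O5 make a ring of four atoms at the transition state.

From the structures one would expect a costly four-centre shift with poor overlap at the migrating carbon. The forecaster reasoned that the nitrogen lone pair would push toward C7 as its bond to O4 stretches. It reasoned that O4 could then donate into C8 and expel O5, and that the alkenyl group would ease this by conjugating with the new carbonyl. The forecaster concluded that both effects should bring the barrier below that of an unassisted shift, though a small ring would keep it costly. The forecaster expected C7-O4 to be long and further along at the saddle point, while O5-C8 should be stretched less, since it was thought to wait on the lone pair of O4.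

The saddle point and the energies are the RGD1 data set's: electronic energies at B3LYP-D3/TZVP in the gas phase, each side as the set optimised it, each molecule on its own. The set assigned the saddle point to this reaction with a trained classifier and reports no path followed from it at a DFT level. Bond orders (Wiberg, IAO basis) and IAO charges are ours, at B3LYP-D3(BJ)/def2-SVP on the set's geometries.

How long are the three bonds in the ring? The optimised saddle point has lengths of 2.41 Å for C7-O5 and 2.41 Å for C7-O4 and 1.57 Å for O5-C8 at the transition state. For the bond to the departing oxygen, the forecast of 2.05 Å for C7-O4 was 0.36 Å too short. The forecast of 1.85 Å for O5-C8 was 0.28 Å too long. How far has each bond changed? In bond-order terms, C7-O4 has made 78% of its change in bond order, and O5-C8 has made 23% of its change in bond order. The new bond comes next: C7-O5 has made 14% of its change in bond order. On the two breaking bonds: the blind forecast that C7-O4 would be further along than O5-C8 at the transition state holds: at the transition state, O5-C8 is less advanced than C7-O4. As for the place of the saddle point, the transition state is early.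

How high is the climb? The calculation finds a 46.7 kcal/mol barrier above the reactant. Against that number, the blind forecast of 36.0 kcal/mol for the barrier was 10.7 kcal/mol too low. The two sides compare through a reaction energy that comes to 7.3 kcal/mol. The way back has a reverse barrier above the separate products that comes to 39.4 kcal/mol.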